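For `O=[C:4]1[O:8][CH2:2][C@@:1]12CO2>>C1O[C:1]1=[CH2:2].O=[C:4]=[O:8]`, what becomes of C4-C1, O8-C2, C2-C1 and C4-O8, and what barrier does the calculation give for the step? In this step a carbon-carbon bond breaks, a carbon-oxygen bond breaks, a carbon-carbon single bond becomes a double bond and a carbon-oxygen single bond becomes a double bond; the steps of its class, steps that start from one molecule, taken from two public data sets and computed anew, all share this pattern of bonds between the same elements. Of a structure only the changing bonds, and which of them have an atom in common, decide on membership; 9 non-hydrogen atoms is the largest member's size. C4-C1 and O8-C2 are the two bonds that have to break. C2-C1 and C4-O8 are drawn single in the reactant, and each rises to a double bond. The reactant is a spiro compound in which a four-membered lactone and an oxirane share C1. The lactone ring consists of C1, C4, O8 and C2, in that order. C4 is the carbonyl carbon: besides C1 and the ring oxygen O8 it bears an exocyclic oxygen through a double bond. C2 is a methylene carbon with two hydrogens, bonded to O8 and C1. C1 is the stereocentre and bears no hydrogen: its four neighbours are C2, C4 and the carbon and oxygen of the oxirane. One molecule gives two: carbon dioxide, in which C4 bears two double-bonded oxygens, O8 being one of them, and methyleneoxirane, in which C1 is a ring carbon bearing an exocyclic double bond to C2, now a terminal methylene. Electronic energies in the gas phase, barriers from the minimum at the reactant end of the path; both levels on geometries from B3LYP-D3(BJ)/def2-SVP. 47.9 kcal/mol at B3LYP-D3(BJ)/def2-SVP, 53.0 kcal/mol at ωB97M-V/def2-TZVP: this step's barrier moves by +5.1 kcal/mol between the two. Of its class 99 steps are computed alike: for them that move has a median of +3.8 kcal/mol, and eight of ten lie between +1.7 kcal/mol and +5.4 kcal/mol: this step lies inside that span. For a next step of this class computed alike: add the class's median to the barrier at B3LYP-D3(BJ)/def2-SVP and allow for 2.1 kcal/mol: in eight of ten or more of these steps the sum lay that near the barrier at ωB97M-V/def2-TZVP. If nothing is added, this step's barrier at B3LYP-D3(BJ)/def2-SVP is 5.1 kcal/mol off the one at ωB97M-V/def2-TZVP; with the median added the sum reads 51.7 kcal/mol and misses by 1.3 kcal/mol: within the allowance. This step is itself among the 99 steps counted.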